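Start with the groups on the reacting atoms, and keep the labelled reaction in front of you: `C[C:9]1=[C:8](C)[C@H:4](c2ccco2)[C:5]1=O>>C[C:9](/[C:8](C)=[CH:4]\c1ccco1)=[C:5]=O`. The step drawn here, read from left to right, is an electrocyclic ring opening of a cyclobutenone to a vinylketene. What do you see at each labelled atom of `C[C:9]1=[C:8](C)[C@H:4](c2ccco2)[C:5]1=O`? C9 carries a methyl group, C8 carries another, and these two carbons share the double bond of the ring. C4 is the saturated ring carbon: it bears one hydrogen and a furan ring, attached through the carbon next to the furan oxygen, and it is the stereocentre of the molecule as drawn. C5 is the carbonyl carbon, bonded to both C4 and C9. Count round the ring and you get four atoms: C9, C8, C4 and C5.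

Where does that ring give way? Between the carbonyl carbon and the carbon that bears the furan ring: C5-C4 breaks. Are any atoms gained or lost? None; both sides hold the same atoms. Three other bonds change their order. C9-C8 drops to a single bond. C5-C9 rises to a double bond, and C8-C4 rises to a double bond.

What is new in `C[C:9](=[C:5]=O)/[C:8](C)=[CH:4]\c1ccco1`? C5 now has two double bonds, one to C9 and one to its oxygen, and this is the ketene unit. C4 is now an alkene carbon and no longer a stereocentre. It keeps its hydrogen and its furan ring, and the new double bond is drawn with the furan ring and C9 on the same side.

Geometries from B3LYP-D3(BJ)/def2-SVP; on them electronic energies in the gas phase, barriers from the minimum at the reactant end of the path. +4.3 kcal/mol: by so much this step's barrier moves from B3LYP-D3(BJ)/def2-SVP, 26.7 kcal/mol, to ωB97M-V/def2-TZVP, 31.0 kcal/mol. That move has a median of +4.1 kcal/mol in its class (91 steps computed alike) and runs from +2.9 kcal/mol to +5.2 kcal/mol in eight of ten: this step lies inside that span. What to allow for on a next step of this class computed alike: 1.2 kcal/mol around the barrier at B3LYP-D3(BJ)/def2-SVP with the class's median added, as in eight of ten or more of these steps. For this step too the sum came within the allowance: 30.8 kcal/mol, 0.2 kcal/mol from its barrier at ωB97M-V/def2-TZVP.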